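In `FC(F)(F)[C:9]([CH:1]=[CH2:8])=[O:7].C1CO[CH:5]=[CH:4]C1>>FC(F)(F)[C:9]1=[CH:1][CH2:8][C@H:4]2CCCO[C@H:5]2[O:7]1` the bonds to make are C8-C4 and O7-C5, and the four other changes are changes of bond order. The step drawn here, read from left to right, is a hetero-Diels-Alder reaction of a heterodiene with an alkene.

Note to self on who is who. The heterodiene is `[CH2:8]=[CH:1][C:9](=[O:7])C(F)(F)F`, a vinyl ketone: C8 is the terminal methylene carbon, C1 the vinyl carbon bearing one hydrogen, C9 the carbonyl carbon and O7 the carbonyl oxygen. C9 also carries the trifluoromethyl group, and C1 and C8 carry hydrogens alone. The alkene is `[CH:4]1=[CH:5]OCCC1`, a dihydropyran: a six-membered ring with one oxygen. Its double bond is C4-C5. C5 bears one hydrogen and is bonded to the ring oxygen, and C4 bears one hydrogen and a ring methylene group. The alkene is an enol ether.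

The new carbon-carbon bond C8-C4 joins the methylene end of the heterodiene to the alkene carbon that is not bonded to the ring oxygen. The new carbon-oxygen bond O7-C5 joins the carbonyl oxygen to the alkene carbon that is. C9-O7, C8-C1 and C4-C5 each drop to a single bond, and C1-C9 rises to a double bond. At the saddle point the reacting atoms form a ring of six atoms, and its shape is exo.

The product has a new six-membered ring of O7, C9, C1, C8, C4 and C5, fused to the old oxygen ring along C4-C5. C5 now bears two oxygens and one hydrogen, which makes it an acetal carbon. C9 bears the trifluoromethyl group and O7. C4 and C5 are drawn as stereocentres.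

Barriers from the separated molecules, in electronic energy, in the gas phase, on geometries optimised at B3LYP-D3(BJ)/def2-SVP. From B3LYP/def2-SVP to B3LYP-D3(BJ)/def2-SVP this step's barrier goes from 18.0 kcal/mol to 10.8 kcal/mol: by -7.2 kcal/mol. Its class, 153 steps computed alike, has a median of -7.4 kcal/mol for that change, with eight of ten from -8.5 kcal/mol to -6.5 kcal/mol: this step lies inside that span. In eight of ten or more of these steps the class's median, added to the barrier at B3LYP/def2-SVP, gave the barrier at B3LYP-D3(BJ)/def2-SVP to within 1.1 kcal/mol: on a next step of the class computed alike allow for that much. On this step itself 18.0 kcal/mol with the median added gives 10.6 kcal/mol, 0.2 kcal/mol from the 10.8 kcal/mol at B3LYP-D3(BJ)/def2-SVP: within that allowance; without the median added the miss is 7.2 kcal/mol; this step is one of the 153 steps counted.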